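`C/[C:8]([C:7](=[O:6])[O:4]N)=[C:2](\C)N`

Student: How high is the barrier for this shift of the aminooxy group, and how does the number depend on the level that is quoted with it?

Tutor: Look at the ring of atoms in which the bonds change. At the saddle point the reacting atoms C2, C8, C7 and O4 form a ring of four. The starting material is `C/[C:8]([C:7](=[O:6])[O:4]N)=[C:2](\C)N`. In it O4 carries an amino group and is bound to the carbonyl carbon C7. C7 is joined to C8, and C8 is doubly bonded to C2, which bears a methyl group and an amino group. The product is `C[C:8](=[C:7]=[O:6])[C@@:2](C)(N)[O:4]N`. Reading one drawing against the other, C2-O4 forms and C7-O4 breaks. C8-C2 drops to a single bond, and C7-C8 rises to a double bond. C7 is thereby left with two double bonds, one to C8 and one to O6, while C2 becomes a carbon with four different groups. The oxygen thus walks from one end of a three-carbon chain to the other.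

All structures along this path, the saddle point and the minima on both sides, were optimised at B3LYP-D3(BJ)/def2-SVP; the other levels are single points on those structures. Two questions are open. How high is the climb from the starting material to the four-membered saddle point? And how does the number move when the level changes?

Before any energy, the convention: what follows is electronic energy at B3LYP-D3(BJ)/def2-SVP in the gas phase wherever nothing else is named, with each barrier counted from the minimum at the reactant end of the path.

For the climb the calculation gives a barrier of 46.2 kcal/mol in electronic energy above the minimum at the reactant end of the path at B3LYP-D3(BJ)/def2-SVP in the gas phase. Leaving out the dispersion term, the calculation gives a barrier of 46.8 kcal/mol in electronic energy above the minimum at the reactant end of the path at B3LYP/def2-SVP//B3LYP-D3(BJ)/def2-SVP in the gas phase. The third level gives a barrier of 48.5 kcal/mol in electronic energy above the minimum at the reactant end of the path at M06-2X/def2-TZVP//B3LYP-D3(BJ)/def2-SVP in the gas phase.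

What does the step cost between its two ends? The calculation gives a 30.1 kcal/mol reaction energy in electronic energy between the minima at the two ends of the path at B3LYP-D3(BJ)/def2-SVP in the gas phase. Next comes a 31.0 kcal/mol reaction energy in electronic energy between the minima at the two ends of the path at B3LYP/def2-SVP//B3LYP-D3(BJ)/def2-SVP in the gas phase. The third value is a 25.5 kcal/mol reaction energy in electronic energy between the minima at the two ends of the path at M06-2X/def2-TZVP//B3LYP-D3(BJ)/def2-SVP in the gas phase.

Now the shifts of the barrier, in the same order. At B3LYP-D3(BJ)/def2-SVP, in electronic energy, the D3(BJ) dispersion term moves the barrier, counted from the minimum at the reactant end of the path, by 0.6 kcal/mol, which counts as about the same. As for the third level, going from B3LYP-D3(BJ)/def2-SVP to M06-2X/def2-TZVP//B3LYP-D3(BJ)/def2-SVP, in electronic energy in the gas phase, raises the barrier, counted from the minimum at the reactant end of the path, by 2.4 kcal/mol.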